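`COC[CH2:7][NH:5][CH:6]=O`

A: Two bonds carry the change. C7-H7 breaks and N5-H7 forms. The starting molecule is `COC[CH2:7][NH:5][CH:6]=O`, and H7 sits on C7, the carbon bonded directly to N5.

B: So the hydrogen moves between two atoms that are already joined. What does the product look like as drawn?

A: It is `COC[CH-:7][NH2+:5][CH:6]=O`. C7 has given up H7 and carries a formal negative charge. N5 now holds two hydrogens and carries a formal positive charge. The formyl carbon C6 stays on N5, and the methoxymethyl arm stays on C7.

B: And the shape of the saddle point?

A: The reacting atoms H7, C7 and N5 form a ring of three atoms at the saddle point. The saddle point and the minima on both sides were optimised at B3LYP-D3(BJ)/def2-SVP in the gas phase.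

B: Then every other level is a single point on those geometries. Before any number, state the convention.

A: Here energies are given in electronic energy at B3LYP-D3(BJ)/def2-SVP in the gas phase, unless something else is named, and a barrier is counted from the minimum at the reactant end of the path.

B: Good. My questions are these. How high is the barrier for this hydrogen shift? How much does the number move when the level is changed? Does it move the same way each time?

A: Let me take the shifts one level after another, beginning with the level that keeps the basis set of the optimisation. The calculation gives that going from B3LYP-D3(BJ)/def2-SVP to B3LYP/def2-SVP//B3LYP-D3(BJ)/def2-SVP, in electronic energy in the gas phase, moves the barrier, counted from the minimum at the reactant end of the path, by 0.5 kcal/mol, which counts as about the same.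

B: Next the two levels with the other basis set. What happens at the one with the Minnesota name?

A: There the calculation gives that going from B3LYP-D3(BJ)/def2-SVP to M06-2X/def2-TZVP//B3LYP-D3(BJ)/def2-SVP, in electronic energy in the gas phase, moves the barrier, counted from the minimum at the reactant end of the path, by 0.2 kcal/mol, which counts as about the same.

B: And the remaining level?

A: For that one the calculation gives that going from B3LYP-D3(BJ)/def2-SVP to ωB97M-V/def2-TZVP//B3LYP-D3(BJ)/def2-SVP, in electronic energy in the gas phase, lowers the barrier, counted from the minimum at the reactant end of the path, by 1.1 kcal/mol.

B: Those are the shifts. Now the barriers themselves, in the same order of levels, please.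

A: According to the calculation, with the saddle point and the minima on both sides kept as optimised at B3LYP-D3(BJ)/def2-SVP, the barrier in electronic energy above the minimum at the reactant end of the path in the gas phase comes to 98.0 kcal/mol at B3LYP-D3(BJ)/def2-SVP, 98.6 kcal/mol at B3LYP/def2-SVP, 97.8 kcal/mol at M06-2X/def2-TZVP and 96.9 kcal/mol at ωB97M-V/def2-TZVP.

B: One thing is still open. Where does the charge-separated product lie relative to the starting molecule? Begin with the level of the optimisation.

A: The calculation gives a 77.2 kcal/mol reaction energy in electronic energy between the minima at the two ends of the path at B3LYP-D3(BJ)/def2-SVP in the gas phase.

B: And with the same basis set at the second level?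

A: The step then shows a 79.0 kcal/mol reaction energy in electronic energy between the minima at the two ends of the path at B3LYP/def2-SVP//B3LYP-D3(BJ)/def2-SVP in the gas phase.

B: Then the last two.

A: The calculation gives a 78.2 kcal/mol reaction energy in electronic energy between the minima at the two ends of the path at M06-2X/def2-TZVP//B3LYP-D3(BJ)/def2-SVP in the gas phase and a 78.2 kcal/mol reaction energy in electronic energy between the minima at the two ends of the path at ωB97M-V/def2-TZVP//B3LYP-D3(BJ)/def2-SVP in the gas phase.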